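The forecaster thought first of what the closure would cost the five-membered ring. In the reactant `CC(C)(O)[c:4]1o[n:5][c:3](C)[cH:2]1` the ring runs from C4 over the ring oxygen to N5, then C3, then C2 and back to C4. C4 carries the carbon that bears two methyl groups and the hydroxy group, and C3 carries a methyl group. C4 and N5 are not bonded to each other; the oxygen stands between them. In the product `CC(C)(O)[C:4]12O[N:5]1[C:3](C)=[CH:2]2` the bond C4-N5 forms across the ring. That gives a three-membered ring of C4, oxygen and N5, which shares the new bond with a four-membered ring of C4, N5, C3 and C2. No bond breaks.

The forecaster reasoned that the delocalized ring would give up its stabilization in this closure. It reasoned that the product should carry the burden of two small rings at the same two atoms, so that the product should lie high above the reactant. For a climb of that kind the forecaster expected a transition state that looks like the product. The forecaster pictured C4 and N5 already drawn close there, at a distance that should be little beyond a normal single bond. The substituents were expected to give the forming bond no help. From all this the forecaster concluded that the barrier should be a costly one, and that the saddle point should come late on the path.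

Now to what the calculation has. The path runs in one stage, and the saddle point is marked by a single imaginary frequency of 684i cm-1. C4 and N5 there form a ring of three atoms with the ring oxygen, which keeps both its bonds. On the geometry, the optimised saddle point shows C4-N5 at 1.91 Å at the transition state, to be set beside C4-N5 at 1.44 Å at the product end of the path. The blind forecast of 1.85 Å for C4-N5 at the transition state came out 0.06 Å too short, which counts as a hit. Still, the distance there is longer than in the forecaster's verbal picture of little beyond a normal single bond.

A note on conventions for the electronic side: charges are IAO charges and bond orders are Wiberg bond orders in the IAO basis, at B3LYP-D3(BJ)/def2-SVP. The new contact comes with a bond order of 0.39 for C4-N5 at the transition state. Around the ring I note a bond order of 1.00 for C4-C2, a bond order of 1.64 for C3-C2 and a bond order of 1.15 for C3-N5. For the charges, the carbon end starts as C4 with a charge of 0.18 e at the reactant end of the path and is found as C4 with a charge of 0.42 e at the transition state. The nitrogen end goes from N5 with a charge of -0.15 e at the reactant end of the path to N5 with a charge of -0.30 e at the transition state. How far along is the new bond by its bond order? C4-N5 has made 31% of its change in bond order. On the place of the saddle point along the path, the blind forecast that the transition state would be late does not hold: the saddle point is early.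

Energies come at the end of these notes, and for them the level is ωB97M-V/def2-TZVP//B3LYP-D3(BJ)/def2-SVP in the gas phase and the energies are given in electronic energy, unless something else is named; a barrier is counted from the minimum at the reactant end of the path. Between the two ends of the path the calculation finds a reaction energy in electronic energy between the minima at the two ends of the path at ωB97M-V/def2-TZVP//B3LYP-D3(BJ)/def2-SVP in the gas phase that comes to 66.1 kcal/mol. The climb to the saddle point is a barrier in electronic energy above the minimum at the reactant end of the path at ωB97M-V/def2-TZVP//B3LYP-D3(BJ)/def2-SVP in the gas phase that comes to 91.2 kcal/mol. As to that height, the blind forecast of 57.0 kcal/mol for the barrier in electronic energy above the minimum at the reactant end of the path at ωB97M-V/def2-TZVP//B3LYP-D3(BJ)/def2-SVP in the gas phase came out 34.2 kcal/mol too low.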